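`CO[C:9]([CH:5]=[CH2:6])=[CH2:7].O=[N+]([O-])[CH:4]=[CH2:2]`

What can be read off the drawing before any number is brought in? The diene `[CH2:6]=[CH:5][C:9](=[CH2:7])OC` carries a methoxy group on C9, and it is the same in both reactions. Its partner is an alkene, and the one difference sits on the alkene carbon C4: a nitro group in `[CH2:2]=[CH:4][N+](=O)[O-]`, a dimethylcarbamoyl group in `[CH2:2]=[CH:4]C(=O)N(C)C`. Two new bonds form, C6-C2 and C7-C4. C5-C9 rises to a double bond, while C6-C5, C9-C7 and C2-C4 each drop to a single bond. The varied group therefore stands directly on an atom that gains a bond.

What might such a change do? The forecaster reasoned that the barrier would depend on how strongly the group on C4 polarizes the C2-C4 double bond. In the forecaster's view the nitrogen lone pair would soften the carbonyl of the dimethylcarbamoyl group and leave a weak partner for the diene. The forecaster argued that the nitro group would pull density from C4 and C2 and would leave C2 strongly electrophilic. The forecaster expected the nitro member to have the lower barrier, and it guessed a size for the gap as well.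

Any test of this needs a stated convention: barriers are counted from the separated molecules; unless something else is named they are given in electronic energy, in the gas phase, at ωB97M-V/def2-TZVP//B3LYP-D3(BJ)/def2-SVP. Each member's transition state is the exo one; the endo paths are not compared here. On the order of the two members, the blind forecast that the nitro member would have the lower barrier holds: the barrier in electronic energy above the separated molecules at ωB97M-V/def2-TZVP//B3LYP-D3(BJ)/def2-SVP in the gas phase for the dimethylcarbamoyl member, 19.0 kcal/mol, is higher than that for the nitro member, 17.9 kcal/mol. As for the size of the gap, the blind forecast of 7.0 kcal/mol for the gap by which the nitro member would lie below the other, both barriers taken in electronic energy above the separated molecules at ωB97M-V/def2-TZVP//B3LYP-D3(BJ)/def2-SVP in the gas phase, came out 5.9 kcal/mol too large. Counted directly, the barrier in electronic energy above the separated molecules at ωB97M-V/def2-TZVP//B3LYP-D3(BJ)/def2-SVP in the gas phase of the nitro member lies 1.1 kcal/mol below that of the dimethylcarbamoyl member.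

What happens at the transition state itself? The group stands on C4. The bond to ask about is C7-C4, then C6-C2, and then how evenly the two change. One term needs fixing here: by bond order is meant the Wiberg bond order in the IAO basis, at B3LYP-D3(BJ)/def2-SVP. The two members are about the same in the mean share of their change in bond order that the two forming bonds have made, the share of its change in bond order that C6-C2 has made, the share of its change in bond order that C7-C4 has made and the synchronicity, all at the transition state. And where on the path does each transition state stand? The transition state is early in both members.

Where does each step end? The reaction energy in electronic energy between the separate, relaxed molecules of the two sides at ωB97M-V/def2-TZVP//B3LYP-D3(BJ)/def2-SVP in the gas phase for the nitro member, -51.1 kcal/mol, is lower than that for the dimethylcarbamoyl member, -47.7 kcal/mol.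

A sceptic will also ask what the barriers look like with the method that supplied the geometries: the barrier in electronic energy above the separated molecules at B3LYP-D3(BJ)/def2-SVP in the gas phase for the nitro member, 10.2 kcal/mol, is lower than that for the dimethylcarbamoyl member, 12.0 kcal/mol.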